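Look at the reactant with me, `CC(C)C/[CH:1]=[CH:6]/[O:2][CH2:4]/[CH:9]=[CH:7]/C`, and read off what sits where. O2 is the hinge of the chain. On one side it is bonded to C6, and C6 is doubly bonded to C1, which carries an isobutyl group. On the other side O2 is bonded to the methylene carbon C4, then comes C9, doubly bonded to C7, and C7 carries a methyl group. Now look at the product, `CC(C)C[C@H:1]([C@H:7](C)[CH:9]=[CH2:4])[CH:6]=[O:2]`. What has to happen between the two drawings? C1-C7 forms and O2-C4 breaks. C6-O2 rises to a double bond, giving the aldehyde, and C4-C9 rises to a double bond, giving the vinyl end. C1-C6 drops to a single bond, and C9-C7 drops to a single bond. Both C1 and C7 end up as stereocentres, each next to the other.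

What shape does the saddle point take? In the optimised structure the reacting atoms form a ring of six atoms, and its shape is a boat.

How high is the barrier, and what does the step give back? Before any energy you need the convention: what follows is electronic energy at B3LYP-D3(BJ)/def2-SVP in the gas phase wherever nothing else is named, with each barrier counted from the reactant at its lowest located minimum. For the saddle point the calculation finds a 30.1 kcal/mol barrier in electronic energy above the reactant at its lowest located minimum at B3LYP-D3(BJ)/def2-SVP in the gas phase. Across the step you get a reaction energy in electronic energy between the separate, relaxed molecules of the two sides at B3LYP-D3(BJ)/def2-SVP in the gas phase that comes to -13.0 kcal/mol.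

Every further level is a single point on the same optimised structures. What does the number become there? Start by taking the dispersion term away, which leaves a 34.7 kcal/mol barrier in electronic energy above the reactant at its lowest located minimum at B3LYP/def2-SVP//B3LYP-D3(BJ)/def2-SVP in the gas phase. Said from the other side, at B3LYP-D3(BJ)/def2-SVP, in electronic energy, the D3(BJ) dispersion term lowers the barrier, counted from the reactant at its lowest located minimum, by 4.5 kcal/mol.

Next, put the dispersion term back and change the basis set. One choice yields a 28.7 kcal/mol barrier in electronic energy above the reactant at its lowest located minimum at B3LYP-D3(BJ)/6-31G(d)//B3LYP-D3(BJ)/def2-SVP in the gas phase. As a shift, going from B3LYP-D3(BJ)/def2-SVP to B3LYP-D3(BJ)/6-31G(d)//B3LYP-D3(BJ)/def2-SVP, in electronic energy in the gas phase, lowers the barrier, counted from the reactant at its lowest located minimum, by 1.5 kcal/mol. The other choice of basis set yields a 28.2 kcal/mol barrier in electronic energy above the reactant at its lowest located minimum at B3LYP-D3(BJ)/def2-TZVP//B3LYP-D3(BJ)/def2-SVP in the gas phase. Here going from B3LYP-D3(BJ)/def2-SVP to B3LYP-D3(BJ)/def2-TZVP//B3LYP-D3(BJ)/def2-SVP, in electronic energy in the gas phase, lowers the barrier, counted from the reactant at its lowest located minimum, by 1.9 kcal/mol.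

And with other functionals? For the first of them, going from B3LYP-D3(BJ)/def2-SVP to PBE0-D3(BJ)/def2-SVP//B3LYP-D3(BJ)/def2-SVP, in electronic energy in the gas phase, raises the barrier, counted from the reactant at its lowest located minimum, by 4.1 kcal/mol. For the second, going from B3LYP-D3(BJ)/def2-SVP to ωB97X-D/def2-TZVP//B3LYP-D3(BJ)/def2-SVP, in electronic energy in the gas phase, raises the barrier, counted from the reactant at its lowest located minimum, by 6.2 kcal/mol.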